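`O=[S:9]1(=O)[CH2:5][CH:4]=[CH:2][C@@H:6]1c1ccco1>>O=[S:9]=O.c1coc(/[CH:6]=[CH:2]\[CH:4]=[CH2:5])c1`

`O=[S:9]1(=O)[CH2:5][CH:4]=[CH:2][C@@H:6]1c1cccc(F)c1>>O=[S:9]=O.Fc1cccc(/[CH:6]=[CH:2]\[CH:4]=[CH2:5])c1`

The two reactions shown share their class: either one, taken from left to right as drawn, is a cheletropic loss of sulfur dioxide from a 3-sulfolene to a diene.

The 2-furyl member and the 3-fluorophenyl member share one skeleton. Each left-hand side is a single molecule, a five-membered ring that holds one sulfur atom bearing two oxygens. Around this ring, S9 is bonded to the methylene carbon C5, C5 to C4, C4 by a double bond to C2, C2 to C6, and C6 back to S9. Each right-hand side is two separate molecules: sulfur dioxide and an open-chain diene with the carbon chain C6, C2, C4, C5. The bonds C5-S9 and C6-S9 are lost, and the ring is open. C5-C4 rises to a double bond, C2-C6 rises to a double bond, and C4-C2 drops to a single bond. The one changed group is the ring substituent on C6: in the 2-furyl member a furan ring, joined through the carbon next to its oxygen, and in the 3-fluorophenyl member a benzene ring with fluorine meta to the point of attachment. On the left-hand side this group sits on C6, an atom of the breaking C6-S9 bond; on the right-hand side it sits on the same carbon, a terminal carbon of the diene and one end of the new double bond C2-C6.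

Two reaction energies within 1.0 kcal/mol of each other are too close to call; otherwise the more negative one is named as the lower; neither kind of energy has structures of its own: structures and harmonic frequencies are those of B3LYP-D3(BJ)/def2-SVP; the four reaction energies are computed at B3LYP-D3(BJ)/def2-SVP for the gas phase; both reaction energies are defined alike: the difference between the separate, relaxed molecules of the two sides, with the left-hand side subtracted; the zero-point-corrected energy of a molecule is its electronic energy together with what its harmonic vibrations hold at absolute zero.

For the reaction energy in electronic energy the calculation returns 1.3 kcal/mol for the 2-furyl member and 6.3 kcal/mol for the 3-fluorophenyl member; the difference comes to 5.0 kcal/mol, and the lower value belongs to the 2-furyl member.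

In the zero-point-corrected energy, -1.8 kcal/mol is computed as the reaction energy of the 2-furyl member, 3.1 kcal/mol as that of the 3-fluorophenyl member; the difference comes to 4.9 kcal/mol, and the lower value belongs to the 2-furyl member.

The difference, the 3-fluorophenyl member's reaction energy less the 2-furyl member's, is what a formal exchange would cost or give: the 3-fluorophenyl member's reaction forwards together with the 2-furyl member's backwards.

The 2-furyl member's reaction energy shifts by -3.1 kcal/mol between electronic energy and the zero-point-corrected energy; the 3-fluorophenyl member's shifts by -3.2 kcal/mol; with its sign, the difference is +5.0 kcal/mol before and +4.9 kcal/mol after the change, 0.1 kcal/mol apart.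

From 285 reactions of this class 365 pairs were formed and counted: by size, reaction energies shift by 3.4 kcal/mol in the median and differences change by 0.1 kcal/mol; eight in ten differences change by no more than 0.3 kcal/mol; a lower member can be named in electronic energy in 269 pairs: in the zero-point-corrected energy the same member is lower in 264, the other in none, and the call is too close in 5; this pair is part of that count.

For a pair of the class that was not counted, carry the difference in electronic energy over unchanged; eight times out of ten the difference in the zero-point-corrected energy lies within 0.3 kcal/mol of that; of the 269 ranked pairs the ranking survives in 264; single reaction energies are shifted at least twice as much, 3.4 kcal/mol against 0.1 kcal/mol in the median; the counts compare one setting with the other and give no verdict on the harmonic treatment.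

In this pair the difference changes by 0.1 kcal/mol, within the rule's 0.3 kcal/mol; the ranking is the same both times: the 2-furyl member lies lower in electronic energy and in the zero-point-corrected energy.

How often such an estimate holds was counted on some computed cases of the class; for further cases it may hold less often.

B3LYP-D3(BJ)/def2-SVP puts the electronic reaction energies too low: on the same geometries ωB97M-V/def2-TZVP gives +12.8 kcal/mol for the 2-furyl member and +15.9 kcal/mol for the 3-fluorophenyl member. With zero-point energy that makes +9.7 kcal/mol for the 2-furyl member, which is uphill, not downhill.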